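I start at the reactant end, with the reaction as drawn: `Cl[C:7]([C@@H:5](c1ccccc1)[CH2:3][CH:6]=[CH2:9])=[CH2:4]>>Cl/[C:7](=[CH:5]/c1ccccc1)[CH2:4][CH2:9][CH:6]=[CH2:3]`. The step drawn here, read from left to right, is a Cope rearrangement.

I read the left side atom by atom. C7 carries the chlorine and has a double bond to the methylene end C4. C7 is also bonded to C5. C5 carries the phenyl group and one hydrogen, and it is bonded to C3. C3 is a methylene carbon bonded to C6. C6 has a double bond to the terminal carbon C9. That gives me a chain of six carbons: C4, C7, C5, C3, C6, C9. Each end of the chain is an alkene carbon.

Now the right side. C9-C4 is a new bond, and it joins the two ends of that chain. C3-C5 breaks. I count one bond forming and one breaking. The double bonds move as well. C5-C7 rises to a double bond, and so does C6-C3. C9-C6 drops to a single bond, and so does C7-C4. The chlorine stays on C7. The phenyl group stays on C5. C5 is a stereocentre on the left and an alkene carbon on the right. The new chain runs C5, C7, C4, C9, C6, C3, with C3 as a methylene end.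

That is my map. I commit to it and turn to the path. For the numbers, unless the sentence names something else, read every energy as electronic energy at B3LYP-D3(BJ)/def2-SVP in the gas phase and every barrier as measured from the minimum at the reactant end of the path. By bond order is meant the Wiberg bond order in the IAO basis, by charge the IAO charge. The path has a single stage.

The bonds I watch are C9-C4 and C3-C5. Once 3% of the stretch of the path in which the bonds change lies behind, the electronic energy at B3LYP-D3(BJ)/def2-SVP in the gas phase has come to 17.9 kcal/mol above the minimum at the reactant end of the path; C9-C4 measures 2.72 Å (bond order 0.03), C3-C5 measures 1.66 Å (0.89).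

Where does the transition state lie? The transition state is reached at 49% of the stretch of the path in which the bonds change.

How high is it? The climb comes out as a 35.3 kcal/mol barrier above the minimum at the reactant end of the path, in electronic energy at B3LYP-D3(BJ)/def2-SVP in the gas phase. Right beside it stands a 43.3 kcal/mol barrier above the minimum at the reactant end of the path, in electronic energy at ωB97M-V/def2-TZVP//B3LYP-D3(BJ)/def2-SVP in the gas phase.

How far have the bond changes come there? Judged by how far the bond changes have come at the transition state, 47% on average (under 40% early, over 60% late), the transition state is central; the per cent of the stretch says where it lies on the way, which is another measure.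

At the transition state, the ring of C4, C7, C5, C3, C6 and C9 has the boat shape.

I look again at C9-C4 and C3-C5. Once 76% of the stretch of the path in which the bonds change lies behind, the electronic energy at B3LYP-D3(BJ)/def2-SVP in the gas phase has come to 25.2 kcal/mol above the minimum at the reactant end of the path; C9-C4 measures 1.91 Å (bond order 0.76), C3-C5 measures 2.50 Å (0.11). At 76% of that stretch the path is not yet at its end: the energy there lies 29.1 kcal/mol above the minimum at the product end of the path. The step has a reaction energy of -3.9 kcal/mol between the minima at the two ends of the path, in electronic energy at B3LYP-D3(BJ)/def2-SVP in the gas phase.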